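Start with the groups on the reacting atoms of `CC[n:9]1[n:4][c:2](COC)[o:3][c:5]1=O`: an ethyl group sits on N9, a methoxymethyl group on C2, and C5 carries a carbonyl oxygen outside the ring. The right-hand side of the drawing has two molecules, `CC[N-:9][N+:4]#[C:2]COC` and `O=[C:5]=[O:3]`. The step drawn here, read from left to right, is a loss of carbon dioxide from a 1,3,4-oxadiazol-2(3H)-one to a nitrile imine. The left side is one neutral molecule with a five-membered ring. Its ring atoms stand in the order N9, N4, C2, O3, C5. On the right, the open-chain molecule reads ethyl group, then N9 with a negative formal charge, then N4 with a positive formal charge, then C2 with the methoxymethyl group. The second product is carbon dioxide, built from C5, O3 and the carbonyl oxygen. Two ring bonds break: C2-O3 and N9-C5. No pair of atoms is joined on the right that was unjoined on the left. C5-O3 rises to a double bond, which gives C5 two double bonds to oxygen. C2-N4 is a triple bond in the open chain. N9 has the ethyl carbon and N4 as its neighbours, and C2 has N4 and the methoxymethyl carbon.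

By reaction energy is meant the difference between the separate, relaxed molecules of the two sides; the energies are electronic, in the gas phase; both levels are run on one set of geometries, from B3LYP-D3(BJ)/def2-SVP. The reaction energy of this step is 48.3 kcal/mol at M06-2X/def2-TZVP, 50.2 kcal/mol at ωB97M-V/def2-TZVP; the shift is +1.9 kcal/mol. Among the 111 steps counted for this class, the median shift is +2.5 kcal/mol and eight of ten fall between +1.6 kcal/mol and +3.8 kcal/mol; this step, one of those counted, lies inside that span. Given a further step of the class, the class's rule gives that step's reaction energy at ωB97M-V/def2-TZVP as the one at M06-2X/def2-TZVP plus 2.5 kcal/mol, give or take 1.3 kcal/mol (how far that span reaches from its median); such a margin covers the move from one level to the other and says nothing of the error left at the second; in this class the margin exceeds half of the median shift (1.3 kcal/mol against 2.5 kcal/mol): eight of ten counted steps shift the same way, by anything from +1.6 kcal/mol to +3.8 kcal/mol, so the rule gives the direction rather than the size. On this step: 48.3 kcal/mol plus 2.5 kcal/mol gives 50.8 kcal/mol; the value computed at ωB97M-V/def2-TZVP is 50.2 kcal/mol, a gap of 0.6 kcal/mol, inside the margin; if the 2.5 kcal/mol is left out, the gap comes to 1.9 kcal/mol.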